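Notes to self on a ring closure. On seeing `C=[C:7]=[N:6][CH:2]=[C:4]=N` and `[H]/N=[C:4]1\[CH:2]=[N:6][C:7]1=C`, the forecaster thought of a four-electron electrocyclic closure along the chain from C7 to C4. The drawn structures say this much: C7 is the middle carbon of the cumulated unit that carries the terminal methylene, N6 links it to C2, and C4 at the other end carries the terminal nitrogen. C4-C7 forms, so the product has a four-membered ring of C7, N6, C2 and C4. In the product both C7 and C4 keep a double bond that points out of the ring.

How the forecaster got to its barrier. The forecaster reasoned that the central cumulene carbon should help, since its second pi system could take up the new bond without a twist of the whole chain. It reasoned also that the nitrogen on C4 would steady whatever charge develops there. Against that, the forecaster argued that closing so small a ring would be geometrically demanding, and that the product would gain no great stabilisation. From this it concluded that the barrier should be high.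

How it got to the geometry. The forecaster assumed that the reaction would be about thermoneutral at best. It inferred that the transition state should therefore look like the product, with the ring mostly closed. The forecaster pictured a late transition state, and it expected a compressed C4-C7 contact.

Now the calculation, item by item. At the saddle point the reacting atoms make a ring of four atoms, and along the path the bonds change in one stage. The geometry there has a C4-C7 distance of 2.07 Å at the transition state, to be set against a C4-C7 distance of 1.51 Å at the product end of the path. On that contact, the blind forecast of 2.05 Å for C4-C7 at the transition state is 0.02 Å shorter than the calculated value and counts as a hit.

Next, how far the bonding has come. A convention to remember: bond orders are Wiberg bond orders in the IAO basis and charges are IAO charges, at B3LYP-D3(BJ)/def2-SVP. The new bond shows a bond order of 0.41 for C4-C7 at the transition state, and C4-C7 has covered 38% of the way to its product bond order. Around the ring I also note a bond order of 1.36 for C2-C4, a bond order of 1.37 for C2-N6 and a bond order of 1.51 for N6-C7. For the two carbons that join, the charges run from C4 with a charge of 0.20 e at the reactant end of the path to C4 with a charge of 0.14 e at the transition state. The partner atom goes from C7 with a charge of 0.19 e at the reactant end of the path to C7 with a charge of 0.12 e at the transition state. As to where the saddle point lies on the path, the blind forecast that the transition state would be late does not hold: this is an early transition state.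

Last, the energies. The convention for them: barriers are counted from the minimum at the reactant end of the path; unless something else is named they are given in electronic energy, in the gas phase, at ωB97M-V/def2-TZVP//B3LYP-D3(BJ)/def2-SVP. Across the whole step the computed result is a reaction energy of -8.6 kcal/mol in electronic energy between the minima at the two ends of the path at ωB97M-V/def2-TZVP//B3LYP-D3(BJ)/def2-SVP in the gas phase. At this level the reaction lies further downhill than the forecaster's guess of about thermoneutral at best. The climb comes out as a barrier of 35.4 kcal/mol in electronic energy above the minimum at the reactant end of the path at ωB97M-V/def2-TZVP//B3LYP-D3(BJ)/def2-SVP in the gas phase. The blind forecast of 38.0 kcal/mol for the barrier in electronic energy above the minimum at the reactant end of the path at ωB97M-V/def2-TZVP//B3LYP-D3(BJ)/def2-SVP in the gas phase lies 2.6 kcal/mol over the calculated value.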